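Which bonds have to be made, and which broken, between the labelled atoms of `C[C:1]#[N+:9][CH2-:3].CS[CH:8]=[CH2:6]>>CS[C@@H:8]1[CH2:3][N:9]=[C:1](C)[CH2:6]1`? As drawn, from left to right, this step is a 1,3-dipolar cycloaddition of a nitrile ylide to an alkene. Two bonds form and none breaks outright. C1-C6 forms between the ylide carbon that bears the methyl group and the terminal methylene of the alkene. C3-C8 forms between the methylene end of the ylide and the alkene carbon that bears the sulfur. C6-C8, the double bond of the alkene, drops to a single bond.

The ylide is a chain of three heavy atoms, C1, N9 and C3, with a methyl group on C1 as its one substituent. As drawn, C1 is triply bonded to N9, N9 carries a formal positive charge, and C3, a methylene end with two hydrogens, carries a formal negative charge and is singly bonded to N9. The alkene is methyl vinyl sulfide: C6 is an unsubstituted methylene with two hydrogens, and C8 bears one hydrogen and a methylthio group. No atom of the methylthio group or of the methyl group on C1 is among the labelled atoms.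

The product is neutral, with a five-membered ring of C1, C6, C8, C3 and N9 in which N9 is doubly bonded to C1. The methyl group stays on C1, C6 and C3 are ring methylenes, and C8, now a stereocentre drawn with one configuration, bears the methylthio group and one hydrogen.

Gas phase, electronic energies, barriers from the separated molecules; the geometries come from B3LYP-D3(BJ)/def2-SVP. This step's barrier reads 9.0 kcal/mol at M06-2X/def2-TZVP and 8.8 kcal/mol at ωB97M-V/def2-TZVP, a move by -0.2 kcal/mol. Of its class 104 steps are computed alike: for them that move has a median of -0.2 kcal/mol, and eight of ten lie between -0.5 kcal/mol and +0.1 kcal/mol: this step lies inside that span. A small median move, -0.2 kcal/mol: what counts on a next step of this class computed alike is the allowance, 0.3 kcal/mol around the barrier at M06-2X/def2-TZVP with the median added: it held in eight of ten or more of these steps. For this step the sum is 8.8 kcal/mol and the barrier at ωB97M-V/def2-TZVP 8.8 kcal/mol: 0.0 kcal/mol apart, within the allowance; without the median added the miss is 0.2 kcal/mol; this step is itself among the 104 steps counted.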